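Look at which groups sit on the reacting atoms in this drawing: `F[C:5](=[CH2:3])[CH:1]=[O:6].C1[CH:9]=[CH:8]1>>F[C:5]1=[CH:1][O:6][C@@H:8]2C[C@@H:9]2[CH2:3]1`. As drawn, from left to right, this step is a hetero-Diels-Alder reaction of a heterodiene with an alkene. What is the heterodiene? It is `[CH2:3]=[C:5](F)[CH:1]=[O:6]`, a four-atom chain running C3, C5, C1, O6: C3 is a methylene end, the inner carbon C5 carries the fluorine, and C1 carries one hydrogen and is doubly bonded to O6. And the alkene? It is `[CH:8]1=[CH:9]C1`, cyclopropene, with its double bond C9-C8 inside a three-membered ring; each of those two carbons carries one hydrogen, and a methylene group bridges them. What stands on the product side? One molecule, `F[C:5]1=[CH:1][O:6][C@@H:8]2C[C@@H:9]2[CH2:3]1`: a six-membered ring holding one oxygen, fused along C9-C8 to a three-membered ring. Which bonds are new? C3-C9 forms and O6-C8 forms. Which are gone? C3-C5 drops to a single bond, C1-O6 drops to a single bond, C9-C8 drops to a single bond, and C5-C1 rises to a double bond. Both levels are run on one set of geometries, from B3LYP-D3(BJ)/def2-SVP; the energies are electronic, in the gas phase; each reaction energy is taken between the separate, relaxed molecules of the two sides. This step's reaction energy is -50.3 kcal/mol at B3LYP/def2-SVP and -55.6 kcal/mol at B3LYP-D3(BJ)/def2-SVP; that is a shift of -5.3 kcal/mol. For this class (174 counted steps), shifts run from -8.8 kcal/mol to -5.6 kcal/mol in eight cases of ten, with a median of -6.8 kcal/mol; among those counted, this step lies over that span. With a further step of this class in hand, take 6.8 kcal/mol off its reaction energy at B3LYP/def2-SVP to estimate the one at B3LYP-D3(BJ)/def2-SVP; 2.0 kcal/mol is the margin, that span's farthest reach from its median; it is the shift's spread that the margin measures: how near either level comes to the true value is another matter. This step by the rule: -50.3 kcal/mol less 6.8 kcal/mol comes to -57.1 kcal/mol, where B3LYP-D3(BJ)/def2-SVP gives -55.6 kcal/mol; the difference, 1.5 kcal/mol, is inside the margin; since the margin is the span's longer side, a step beyond the end nearer the median can still lie inside it.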